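`C[C:8]1=[CH:2][CH:5]=[CH:7]C1.N#C[C:3]#[CH:9]`

Two new bonds have to be made in this step, C8-C3 and C7-C9, between `C[C:8]1=[CH:2][CH:5]=[CH:7]C1` and `[CH:9]#[C:3]C#N`. C8 bears the methyl group and C3 the cyano group. Within the five-membered ring of the first molecule, C8-C2 and C5-C7 each drop to a single bond, while C2-C5 rises to a double bond. In the second molecule the triple bond C3-C9 becomes the double bond of the product `C[C@]12C=C[C@H](C=C1C#N)C2`. The reacting atoms form a ring of six atoms at the saddle point.

How high does this one saddle point lie, and from which zero and in which kind of energy is its height to be quoted? A convention comes first: the level is ωB97M-V/def2-TZVP//B3LYP-D3(BJ)/def2-SVP in the gas phase and the energies are given in electronic energy, unless something else is named; a barrier is counted from the separated molecules. On these terms the calculation finds a 15.7 kcal/mol barrier in electronic energy above the separated molecules at ωB97M-V/def2-TZVP//B3LYP-D3(BJ)/def2-SVP in the gas phase.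

The kinds of energy are then taken in turn. With the vibrational ground state included, the same saddle point shows a 17.1 kcal/mol barrier in electronic energy with zero-point energy above the separated molecules at ωB97M-V/def2-TZVP//B3LYP-D3(BJ)/def2-SVP in the gas phase. The thermal terms lead to a 16.3 kcal/mol barrier in enthalpy above the separated molecules at ωB97M-V/def2-TZVP//B3LYP-D3(BJ)/def2-SVP in the gas phase. The next quantity is a 28.3 kcal/mol barrier in free energy (harmonic, 1 atm) above the separated molecules at ωB97M-V/def2-TZVP//B3LYP-D3(BJ)/def2-SVP in the gas phase.

The softest vibrations can be handled in another way. In the treatment after Grimme, the entropy of each vibration is placed between that of a harmonic oscillator and that of a free rotor, closer to the rotor the softer the vibration is, while zero-point energy and enthalpy remain harmonic. Treated so, the step has a 28.6 kcal/mol barrier in free energy (low modes after Grimme, 1 atm) above the separated molecules at ωB97M-V/def2-TZVP//B3LYP-D3(BJ)/def2-SVP in the gas phase. With the other standard state it has a 26.7 kcal/mol barrier in free energy (low modes after Grimme, 1 M) above the separated molecules at ωB97M-V/def2-TZVP//B3LYP-D3(BJ)/def2-SVP in the gas phase.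

What remains is the starting point of the count. The two molecules form a complex, and this complex is a zero of its own. From it the computed value is a 19.6 kcal/mol barrier in electronic energy above the complex of the two partners at ωB97M-V/def2-TZVP//B3LYP-D3(BJ)/def2-SVP in the gas phase. The free energy, counted likewise, comes out as a 22.0 kcal/mol barrier in free energy (low modes after Grimme, 1 atm) above the complex of the two partners at ωB97M-V/def2-TZVP//B3LYP-D3(BJ)/def2-SVP in the gas phase. As for the distance between the two zeros at the level of the geometry, counted from the complex of the two partners the barrier in electronic energy at B3LYP-D3(BJ)/def2-SVP in the gas phase is 5.5 kcal/mol higher than counted from the separated molecules. One caution: in a basis of this size each partner borrows the other's basis functions once the two are close, which lowers the complex and the transition state by a few kcal/mol against the separated molecules (basis-set superposition).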